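`CC(=O)O[C:2]1=[C:1](C)[CH2:5][S:6](=O)(=O)[CH2:9]1`

The bonds that have to be broken are C5-S6 and C9-S6, both marked on the reaction as drawn: `CC(=O)O[C:2]1=[C:1](C)[CH2:5][S:6](=O)(=O)[CH2:9]1>>CC(=O)O[C:2]([C:1](C)=[CH2:5])=[CH2:9].O=[S:6]=O`.

As drawn, from left to right, this step is a cheletropic loss of sulfur dioxide from a 3-sulfolene to a diene.

The reactant, `CC(=O)O[C:2]1=[C:1](C)[CH2:5][S:6](=O)(=O)[CH2:9]1`, holds one five-membered ring of four carbons and one sulfur. Going round that ring from the sulfur, the atoms run S6, C5, C1, C2, C9 and back to S6. The one carbon-carbon double bond of the ring lies between C1 and C2, on the side opposite the sulfur. S6 carries two oxygens, each joined by a double bond, and its two remaining bonds go to the methylene carbons C5 and C9. C5 is attached to C1, and C9 is attached to C2.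

The two alkene carbons carry different groups. C1 bears a methyl group. C2 bears an acetate group, joined through the single-bonded oxygen of the ester. The ring is therefore unsymmetrical as drawn: C5 stands next to the carbon with the methyl group, and C9 stands next to the carbon with the acetate group. C5 and C9 themselves carry two hydrogens each and nothing else beyond their ring bonds.

Now the changes, bond by bond. Two bonds break, both at the sulfur: C5-S6 breaks, and C9-S6 breaks. No pair of atoms gains a bond it lacked in the reactant. The rest is a shift within the carbon chain: C5-C1 rises to a double bond, C2-C9 rises to a double bond, and C1-C2 drops to a single bond.

Two molecules stand on the right of the arrow. One is `O=[S:6]=O`, sulfur dioxide, which holds S6 and its two oxygens. The other is the diene `[CH2:5]=[C:1](C)[C:2](=[CH2:9])OC(C)=O`, an open chain of four carbons running C5, C1, C2, C9, with a methylene end at C5 and another at C9. The ring of the reactant is gone from both. The methyl group stays on C1 and the acetate group stays on C2, and none of the bonds inside those two groups changes.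

Energies are electronic, at B3LYP-D3(BJ)/def2-SVP in the gas phase, counted from the minimum at the reactant end of the path; how far a bond has come means the share made of its change in Wiberg bond order between the path's two ends.

This step's barrier is 21.3 kcal/mol and its reaction energy +2.7 kcal/mol.

The saddle point in numbers: C5-S6 2.24 Å (bond order 0.39) and C9-S6 2.38 Å (bond order 0.32).

At the saddle point the two breaking bonds have come 55% of their way on the mean; its class, 408 steps computed alike, has a median of 54%, with eight of ten from 50% to 58%: this step lies inside that span.

These steps split at their median reaction energy, +1.1 kcal/mol: the half with the lower reaction energies has its saddle points at a median of 54%, the other half at 55%: within a point of each other: in this class the two halves do not part; this step is of the half with the higher reaction energies.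

Its class beside two others computed alike, in the order of their median reaction energies; each gives that median and the median of how far the bonds have come at the saddle points: an epoxidation of an alkene by a peracid (the Prilezhaev reaction), 120 steps: -52.6 kcal/mol, 28%; a Claisen-type [3,3]-sigmatropic rearrangement of an allyl vinyl or allyl aryl ether, sulfide or amine, 2,117 steps: -16.3 kcal/mol, 44%; this step's class, 408 steps: +1.1 kcal/mol, 54%.

Eight of ten or more of the steps of this step's class keep within 4 points of its median; allow for as much on a next step of the class. A basis as small as def2-SVP describes oxidised sulfur poorly. B3LYP-D3(BJ)/def2-SVP puts this step's barrier too low: on the same geometries ωB97M-V/def2-TZVP gives 35.3 kcal/mol. For steps of this kind ωB97M-V/def2-TZVP puts the reaction energy about 13 kcal/mol higher than B3LYP-D3(BJ)/def2-SVP does, which would make it about +16 kcal/mol for this step. At ωB97M-V/def2-TZVP the median reaction energy for this step's class would be about +14 kcal/mol in place of +1.1 kcal/mol.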